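In `[CH2:7]=[O+:2][O-:6].CO[C:8]1=[CH:5]CCC1=O>>CO[C@:8]12C(=O)CC[C@H:5]1[O:6][O:2][CH2:7]2`, the bonds to be made are C7-C8 and O6-C5; none breaks outright, and C7-O2 and C8-C5 each drops to a single bond. The step drawn here, read from left to right, is a 1,3-dipolar cycloaddition of a carbonyl oxide to an alkene.

The carbonyl oxide `[CH2:7]=[O+:2][O-:6]` is a chain of three heavy atoms: the methylene carbon C7, doubly bonded to O2, which bears the formal positive charge, and the terminal oxygen O6, which bears the formal negative charge. The alkene `CO[C:8]1=[CH:5]CCC1=O` is a cyclopentenone, a five-membered carbocycle containing the double bond C8-C5 and a ketone. C8 bears a methoxy group and is bonded to the ketone carbon; C5 bears one hydrogen and is bonded to a ring methylene. The product `CO[C@@:8]12[CH2:7][O:2][O:6][C@@H:5]1CCC2=O` is a bicycle with no formal charge. Its new five-membered ring runs through C8, C7, O2, O6 and C5, with the two oxygens adjacent, and shares the C8-C5 bond with the carbocycle. In this product C8 is bonded to the methoxy oxygen, the ketone carbon, C5 and C7, while C5 is bonded to O6, C8, the ring methylene and its hydrogen. C7 is a methylene between C8 and O2. Both C8 and C5 are stereocentres as drawn.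

The energies are electronic, in the gas phase; the two levels differ in how the energy is computed, not in the structures: the geometries are those of B3LYP-D3(BJ)/def2-SVP; by reaction energy is meant the difference between the separate, relaxed molecules of the two sides. This step's reaction energy reads -59.0 kcal/mol at B3LYP-D3(BJ)/def2-SVP and -51.3 kcal/mol at B3LYP-D3(BJ)/def2-TZVP, a shift of +7.7 kcal/mol. For this class (241 counted steps), the shift has its median at +7.1 kcal/mol; +6.5 kcal/mol to +8.1 kcal/mol holds eight of ten; this step is among those counted and lies inside that span. As to a further step of the class, add 7.1 kcal/mol to its reaction energy at B3LYP-D3(BJ)/def2-SVP to estimate the one at B3LYP-D3(BJ)/def2-TZVP, give or take 1.0 kcal/mol (how far that span reaches from its median); what the margin covers is the shift's spread among the counted steps, not the error of either level. For this step the rule yields -59.0 kcal/mol plus 7.1 kcal/mol, that is -51.9 kcal/mol; at B3LYP-D3(BJ)/def2-TZVP the calculation gives -51.3 kcal/mol; the difference, 0.6 kcal/mol, is inside the margin. On the same geometries the more reliable ωB97M-V/def2-TZVP gives this step a reaction energy of -63.2 kcal/mol.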